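Notes for later: `[CH2:5]=[S+:6][O-:2].C[C:1](C)=[CH:7]c1ncco1>>C[C:1]1(C)[CH2:5][S:6][O:2][C@@H:7]1c1ncco1` and `[CH2:5]=[S+:6][O-:2].C[C:1](C)=[CH:7]C=O>>C[C:1]1(C)[CH2:5][S:6][O:2][C@@H:7]1C=O`. As drawn, from left to right, either reaction is a 1,3-dipolar cycloaddition of a sulfine (a thiocarbonyl oxide) to an alkene.

The same in the oxazol-2-yl member and the formyl member: the sulfine, with methylene carbon C5 doubly bonded to S6, which carries the formal plus charge, and O2 on S6 with the formal minus charge. Also the same: the alkene's double bond C1-C7, with two methyl groups on C1 and one hydrogen on C7. Two bonds form in each reaction, C5-C1 and O2-C7. C5-S6 drops to a single bond, and so does C1-C7. As drawn, no bond breaks outright: S6 keeps C5 and O2, and C1 stays joined to C7.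

The one change is the remaining group on C7. The oxazol-2-yl member has a ring of five atoms there, holding one oxygen and one nitrogen and joined to C7 through the ring carbon between those two. The formyl member has a carbon with one hydrogen and a double bond to oxygen, joined to C7 through that carbon. Either group stands directly on an atom that takes on a new bond.

Each product holds a new ring of five atoms: C1, C5, S6, O2 and C7, with sulfur and oxygen bonded to each other and the formal charges gone. C1 is a quaternary carbon with its two methyl groups. C7 is a stereocentre bearing the hydrogen and the varied group.

Gaps of 1.0 kcal/mol or less are left uncalled; the barriers are told in electronic energy, in the gas phase; for either member a barrier is the height above the separated molecules; one set of geometries, from B3LYP-D3(BJ)/def2-SVP, serves both levels. The barriers at B3LYP/def2-SVP are 17.9 kcal/mol for the oxazol-2-yl member and 18.5 kcal/mol for the formyl member: the two lie 0.6 kcal/mol apart, too close to call. The oxazol-2-yl member's barrier stands at 8.5 kcal/mol and the formyl member's at 9.6 kcal/mol at B3LYP-D3(BJ)/def2-SVP, a gap of 1.1 kcal/mol with the oxazol-2-yl member as the lower. Set against B3LYP/def2-SVP, B3LYP-D3(BJ)/def2-SVP moves the oxazol-2-yl member's barrier by -9.4 kcal/mol and the formyl member's by -8.9 kcal/mol; the gap between the two, counted as the formyl member's barrier less the oxazol-2-yl member's, changes from +0.6 kcal/mol to +1.1 kcal/mol, by 0.5 kcal/mol. With 436 pairs of 356 reactions of this class counted, the same change of level moves a barrier by 10.2 kcal/mol in the median and a pair's gap by 0.6 kcal/mol, sizes without sign; eight of ten gaps move by 1.1 kcal/mol or less; among the 280 pairs with a called gap at B3LYP/def2-SVP the order is the same at B3LYP-D3(BJ)/def2-SVP for 250, the other way round for none and too close to call for 30; this pair is among those counted. Turning to a further pair of the class, the gap at B3LYP/def2-SVP stands for the gap at B3LYP-D3(BJ)/def2-SVP, give or take 1.1 kcal/mol in eight cases of ten; the barriers themselves move at least twice as far: 10.2 kcal/mol in the median against 0.6 kcal/mol; these numbers are on the change of level alone, not on how true either level is. Here the gap moves by 0.5 kcal/mol and so lies within the 1.1 kcal/mol that eight of ten keep; at B3LYP/def2-SVP the two are too close to call; at B3LYP-D3(BJ)/def2-SVP the oxazol-2-yl member has the lower barrier.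

How often such an estimate holds was counted on some computed cases of the class; for further cases it may hold less often.

Oxidised sulfur needs a larger basis than def2-SVP. The barriers are better taken from ωB97M-V/def2-TZVP, which on the same geometries gives 20.6 kcal/mol for the oxazol-2-yl member and 21.2 kcal/mol for the formyl member.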